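Question: how high is the barrier of the step `Clc1cccc([C@H:2]2[CH:7]=[CH:5][O:3]2)c1>>Clc1cccc(/[CH:2]=[CH:7]/[CH:5]=[O:3])c1`, and how far does that number differ from one level of theory to another?

The step has to break O3-C2. O3-C5 rises to a double bond, C7-C2 rises to a double bond, and C5-C7 drops to a single bond. In the reactant, O3, C2, C7 and C5 are joined in a ring of four atoms, and C2 carries one hydrogen and the chlorine-bearing benzene ring. In the product that ring is open: a chain runs from the benzene ring through C2 and C7 to C5, and O3 stands at its end as a carbonyl oxygen. The benzene ring and its chlorine take no part in these changes. As drawn, from left to right, this step is a four-electron ring opening of a 2H-oxete.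

The saddle point and the minima on both sides were optimised at B3LYP-D3(BJ)/def2-SVP, and every other level is a single point on those geometries. Two questions are open. What does going from the geometry's own level to each other level do to the barrier? And what barrier stands at each level? The energy in question has to be fixed before any number: barriers are counted from the reactant at its lowest located minimum; unless something else is named they are given in electronic energy, in the gas phase, at B3LYP-D3(BJ)/def2-SVP.

The shifts come now, level by level. Set against B3LYP-D3(BJ)/def2-SVP, B3LYP/6-31G(d)//B3LYP-D3(BJ)/def2-SVP moves the barrier, counted from the reactant at its lowest located minimum, by 0.9 kcal/mol, which counts as about the same, both in electronic energy in the gas phase. For the next level, set against B3LYP-D3(BJ)/def2-SVP, M06-2X/6-311+G(d,p)//B3LYP-D3(BJ)/def2-SVP raises the barrier, counted from the reactant at its lowest located minimum, by 6.6 kcal/mol, both in electronic energy in the gas phase. For the level of that same name with the other basis set, set against B3LYP-D3(BJ)/def2-SVP, M06-2X/def2-TZVP//B3LYP-D3(BJ)/def2-SVP raises the barrier, counted from the reactant at its lowest located minimum, by 6.8 kcal/mol, both in electronic energy in the gas phase. For the remaining level, set against B3LYP-D3(BJ)/def2-SVP, ωB97X-D/6-311+G(d,p)//B3LYP-D3(BJ)/def2-SVP raises the barrier, counted from the reactant at its lowest located minimum, by 3.5 kcal/mol, both in electronic energy in the gas phase.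

Now the barriers themselves, in the same order of levels: the barrier in electronic energy above the reactant at its lowest located minimum in the gas phase, always with the saddle point and the minima on both sides as optimised at B3LYP-D3(BJ)/def2-SVP, comes to 17.1 kcal/mol at B3LYP-D3(BJ)/def2-SVP, 16.2 kcal/mol at B3LYP/6-31G(d), 23.7 kcal/mol at M06-2X/6-311+G(d,p), 23.9 kcal/mol at M06-2X/def2-TZVP and 20.6 kcal/mol at ωB97X-D/6-311+G(d,p).

How far apart in energy do the two sides of the step lie, taken as `Clc1cccc([C@H]2C=CO2)c1` and `O=C/C=C/c1cccc(Cl)c1`? The calculation gives a reaction energy of -33.7 kcal/mol in electronic energy between the separate, relaxed molecules of the two sides at B3LYP-D3(BJ)/def2-SVP in the gas phase. Beside it stands a reaction energy of -34.0 kcal/mol in electronic energy between the separate, relaxed molecules of the two sides at B3LYP/6-31G(d)//B3LYP-D3(BJ)/def2-SVP in the gas phase. Next comes a reaction energy of -28.8 kcal/mol in electronic energy between the separate, relaxed molecules of the two sides at M06-2X/6-311+G(d,p)//B3LYP-D3(BJ)/def2-SVP in the gas phase, and then a reaction energy of -28.6 kcal/mol in electronic energy between the separate, relaxed molecules of the two sides at M06-2X/def2-TZVP//B3LYP-D3(BJ)/def2-SVP in the gas phase. The series closes with a reaction energy of -30.1 kcal/mol in electronic energy between the separate, relaxed molecules of the two sides at ωB97X-D/6-311+G(d,p)//B3LYP-D3(BJ)/def2-SVP in the gas phase.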